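Student: How close can somebody come to this transition state with nothing but the drawn structures to go on?

Let us begin with what the forecaster could see, and what it could not. It had the two structures, the list of bonds that change, the method and the medium. It had no energy, no length and no bond order from the calculation. The starting material is `N#C[C@H]1O[C@H]2C[C@H]21`, and with labels on the reacting atoms it reads `O1[C@H]2[CH2:1][C@H:3]2[C@H:7]1[C:6]#[N:8]`. A four-membered ring containing the oxygen shares one edge with a three-membered carbon ring. C3 belongs to both rings, C1 is the methylene carbon of the small ring, and C7 sits between the oxygen and C3 and carries the cyano group, which is C6 and N8. The product is `N=C=COC1C=C1`.

Reading one drawing against the other tells us what has to happen. C7-C3 breaks, which opens the four-membered ring. C1-H1 breaks and N8-H1 forms, so the hydrogen travels from the methylene carbon to the nitrogen. C1-C3 rises to a double bond. C6-C7 rises to a double bond as well, while N8-C6 drops to a double bond. The reacting atoms C1, C3, C7, C6, N8 and H1 make up a ring of six at the transition state.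

Now the reasoning from the structures alone. The forecaster pictured the hydrogen being handed across that loop while the ring bond lengthened. The forecaster argued that opening the small oxygen ring should make the climb easier than for an ordinary fragmentation of this type. Against that, the forecaster held that both halves of the product would be costly to build. It reasoned that the two effects would partly offset each other, and it guessed a barrier between those two reference cases. Because both costly fragments would have to take form before the energy crests, the forecaster expected a saddle point displaced toward the product side. It therefore expected C7-C3 to be stretched a good way beyond a normal bond and expected H1 to be past the midpoint of its journey to N8.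

Next we turn to the calculation, starting with geometry. At the start it gives C7-C3 measuring 1.53 Å at the reactant end of the path and C1-H1 measuring 1.10 Å. At the saddle point it gives 1.22 Å for N8-H1 and 1.49 Å for C1-H1 and 2.26 Å for C7-C3 at the transition state. When the transfer is complete it gives N8-H1 measuring 1.03 Å at the product end of the path.

Lengths alone say little about how the electrons are shared out, and for that we need a convention: the charges are IAO charges and the bond orders are of Wiberg's kind, in the IAO basis, at B3LYP-D3(BJ)/def2-SVP. For the hydrogen on its way, the calculation finds an N8-H1 bond order of 0.53 at the transition state and a C1-H1 bond order of 0.34. For the opening ring bond it finds a C7-C3 bond order of 0.32. Expressed as progress, on average the three forming and breaking bonds stand at 64% of their change in bond order. The calculation also assigns a synchronicity of 0.97 at the transition state, and the path has a single stage. The hydrogen carries a charge of 0.15 e on H1 at the reactant end of the path and then a charge of 0.22 e on H1 at the transition state.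

What remains is the height of the climb. A word on conventions: the level is ωB97M-V/def2-TZVP//B3LYP-D3(BJ)/def2-SVP in the gas phase and the energies are given in electronic energy, unless something else is named; a barrier is counted from the minimum at the reactant end of the path. The calculation gives a barrier of 84.3 kcal/mol in electronic energy above the minimum at the reactant end of the path at ωB97M-V/def2-TZVP//B3LYP-D3(BJ)/def2-SVP in the gas phase. For the step as a whole it gives a reaction energy of 46.6 kcal/mol in electronic energy between the minima at the two ends of the path at ωB97M-V/def2-TZVP//B3LYP-D3(BJ)/def2-SVP in the gas phase.

Now we can go through the guesses one by one. On the new bond to nitrogen, the blind forecast of 1.30 Å for N8-H1 at the transition state came out 0.08 Å too long, which counts as a hit. On the ring bond that opens, the forecast of 2.20 Å for C7-C3 came out 0.06 Å too short, which counts as a hit. On where the saddle point lies along the path, the blind forecast that the transition state would be late holds: the saddle point is late. On the energy, the blind forecast of 47.0 kcal/mol for the barrier in electronic energy above the minimum at the reactant end of the path at ωB97M-V/def2-TZVP//B3LYP-D3(BJ)/def2-SVP in the gas phase came out 37.3 kcal/mol too low.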